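How high is the barrier in the step `C[C-:1](O)[NH+:6]=[CH2:4].C1[CH2:7][CH2:9]1>>C[C:1]1(O)[NH:6][CH2:4][CH2:9]C[CH2:7]1`, and what does its transition state look like?

On seeing the structures the forecaster thought of this step as a ring-forming addition across the C7-C9 bond. To the forecaster that bond would play the part of a pi bond in an ordinary dipolar cycloaddition.

Let us take the drawing itself next, since everything else is built on it. Partner A is `[CH2:4]=[NH+:6][C-:1](C)O`, which bears C1, C4 and N6, and partner B is `C1[CH2:7][CH2:9]1`, which bears C7 and C9. In partner A, C1 bears a methyl group and a hydroxyl group and carries the formal negative charge. N6 carries the formal positive charge and is double-bonded to C4. Partner B is a plain three-membered ring of carbons. Two bonds form, C1-C7 and C4-C9, and C7-C9 breaks. The product `CC1(O)CCCCN1` is a six-membered ring with one nitrogen in it.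

From those formal charges the forecaster reasoned that C1 would act as the nucleophile and C4 as the acceptor. It pictured C1 attacking C7 from the rear and loosening C7-C9. The forecaster reasoned that C9 would then swing toward C4. On that picture C1-C7 should be clearly shorter than C4-C9 at the transition state.

The forecaster reasoned that the step would be strongly exothermic. Two new carbon-carbon bonds would form, and the separated charges of partner A would be quenched in a neutral cyclic amine. That driving force should place the transition state early, with long forming bonds.

For the height of the barrier, the forecaster argued that breaking a carbon-carbon sigma bond should be far harder than attacking a pi bond. It thought the barrier should stand above that of an ordinary dipolar cycloaddition of partner A. In the forecaster's view the high reactivity of partner A would pull the barrier back down.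

Now to the calculation, beginning with the geometry at the top of the path. Along the path the bonds change in one stage, and the saddle point carries a single imaginary frequency of 649i cm-1. C7-C9 makes up 59% of the stretching of the three forming and breaking bonds in the imaginary mode, while C1-C7 makes up 27% of the stretching of the three forming and breaking bonds in the imaginary mode and C4-C9 makes up 13% of the stretching of the three forming and breaking bonds in the imaginary mode.

How long are the two new contacts at that point? The product end of the path has a C1-C7 distance of 1.55 Å at the product end of the path, and the optimised saddle point has a C1-C7 distance of 2.27 Å at the transition state. The forecast of 2.20 Å for C1-C7 is 0.07 Å shorter than the calculated value and counts as a hit.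

At the other end of partner A, the product end of the path has a C4-C9 distance of 1.54 Å at the product end of the path, and the saddle point has a C4-C9 distance of 2.59 Å at the transition state. The forecast of 2.60 Å for C4-C9 is 0.01 Å longer than the calculated value and counts as a hit. Set side by side, C1-C7 at the transition state, 2.27 Å, is shorter than C4-C9, 2.59 Å.

And the ring bond of partner B? Its length runs from a C7-C9 distance of 1.51 Å at the reactant end of the path to a C7-C9 distance of 2.01 Å at the transition state.

Bond orders give us a second measure of the same geometry. Charges are IAO charges and bond orders are Wiberg bond orders in the IAO basis, at B3LYP-D3(BJ)/def2-SVP. The three bonds show a C1-C7 bond order of 0.34 at the transition state, a C4-C9 bond order of 0.33 and a C7-C9 bond order of 0.57. Measured against the whole change, C1-C7 stands at 35% of its change in bond order, and C4-C9 stands at 33% of its change in bond order. C1-C7 and C4-C9 are about equally far along at the transition state. For the ring bond, C7-C9 stands at 43% of its change in bond order at the transition state. The three forming and breaking bonds have made 37% of their change in bond order on average. Where does that put the saddle point along the path? The blind forecast that the transition state would be early holds: this is an early transition state.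

What remains is the cost of reaching that geometry. Unless something else is named, an energy here is an electronic energy at ωB97M-V/def2-TZVP on geometries from B3LYP-D3(BJ)/def2-SVP in the gas phase, and a barrier is counted from the separated molecules. Reshaping the partners is the place to begin: the electronic distortion energy of partner B at B3LYP-D3(BJ)/def2-SVP in the gas phase, 45.4 kcal/mol, is larger than that of partner A, 9.8 kcal/mol. Against that cost stands an electronic interaction energy of -11.6 kcal/mol between the two distorted partners at the transition state at B3LYP-D3(BJ)/def2-SVP in the gas phase.

How do the two partners share electrons at this point? Between their frontier orbitals, the gap from the HOMO of partner B to the LUMO of partner A at B3LYP-D3(BJ)/def2-SVP, 8.4 eV, is larger than the gap from the HOMO of partner A to the LUMO of partner B at B3LYP-D3(BJ)/def2-SVP, 5.7 eV. In the optimised structure, partner A has given up 0.16 e of charge at the transition state, and partner B has taken up 0.16 e of charge at the transition state.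

That brings us back to the height you asked about. Keeping the structures of the saddle point and of the minima on both sides as B3LYP-D3(BJ)/def2-SVP gave them, the barrier in electronic energy above the separated molecules in the gas phase is 43.7 kcal/mol at B3LYP-D3(BJ)/def2-SVP, 49.9 kcal/mol at M06-2X/def2-TZVP and 48.4 kcal/mol at ωB97M-V/def2-TZVP. The blind forecast of 28.0 kcal/mol for the barrier in electronic energy above the separated molecules at ωB97M-V/def2-TZVP//B3LYP-D3(BJ)/def2-SVP in the gas phase lies 20.4 kcal/mol under the calculated value.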